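`Fc1ccc([C:4]#[N+:5][O-:3])cc1.CC/[CH:8]=[CH:6]/C=O`

The ring in which the bonds change at the saddle point of this step has five atoms, C4, N5, O3, C6 and C8, and they are the labelled atoms of `Fc1ccc([C:4]#[N+:5][O-:3])cc1.CC/[CH:8]=[CH:6]/C=O>>CC[C@@H:8]1[C:4](c2ccc(F)cc2)=[N:5][O:3][C@H:6]1C=O`. Three of them come from the nitrile oxide. C4 carries the fluorophenyl group, with the fluorine para to C4, and a triple bond joins C4 to N5. N5 bears the formal positive charge, and O3, bonded to N5 alone, bears the formal negative charge. The other two come from the unsaturated aldehyde, where a trans double bond joins C6 to C8. C6 carries the formyl group and C8 the ethyl group.

What must happen can be read from the two ends of the arrow. The chain C4, N5, O3 has two ends, and each of them has to reach one carbon of the double bond. Two bonds form: C4-C8 and O3-C6. The drawn product fixes the pairing: O3 ends on the carbon that carries the formyl group, and C4 on the carbon that carries the ethyl group. In the same step C4-N5 drops to a double bond and C8-C6 drops to a single bond. O3-N5 is drawn as a single bond on both sides. Counting neighbours repeats this atom by atom. C4 starts with two neighbours and ends with three, O3 starts with one and ends with two, and N5 keeps C4 and O3 as its two neighbours. C6 and C8 each take one new neighbour. Both formal charges are gone in the product as drawn, and C6 and C8 are its two stereocentres. That product has a ring of five atoms: one oxygen, one nitrogen and three carbons. At the saddle point the aldehyde's carbonyl group is s-cis to the reacting C8-C6 double bond.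

No structure was relaxed in a solvent: each number there rests on single points at the gas-phase geometries and is set against the gas phase; energies are electronic, at B3LYP-D3(BJ)/def2-SVP, the barrier counted from the complex of the two partners; 0.5 kcal/mol or less counts as about the same. The calculation gives this step a barrier of 15.9 kcal/mol in the gas phase. For acetonitrile, the conductor-like model lowers the barrier by 1.2 kcal/mol; SMD lowers it by 1.0 kcal/mol. For toluene, the conductor-like model lowers the barrier by 0.7 kcal/mol; SMD leaves it unchanged to the tenth of a kcal/mol: the second counts as about the same as in the gas phase. Acetonitrile and toluene leave the barrier 0.5 kcal/mol apart, which counts as about the same, both in the conductor-like model. Charges are IAO charges. The labelled atoms are, as drawn, C4, N5 and O3 of the nitrile oxide and C6 and C8 of the aldehyde's double bond, and at them C4-C8 and O3-C6 form, C4-N5 drops to a double bond and C8-C6 drops to a single bond. At the transition state the labelled atoms bear 0.13 e less charge, signs aside, than at the reactant end of the path. Of every 100 of the 7,221 steps computed alike whose labelled atoms bear over 0.10 e less charge, signs aside, at the transition state, acetonitrile in the conductor-like model lowers the barrier in 31, leaves it about the same in 37 and raises it in 32: this step is one of the 31 with the lower barrier; in SMD acetonitrile lowers this step's barrier.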